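What could the forecaster see, and what could it not? The forecaster could see the two structures, the bonds that change, the level and the medium; it could see no number from the calculation. The step as drawn is `Cc1ccc([N:3]=[N+:7]=[N-:8])cc1.O=[N+]([O-])[CH:2]=[CH2:9]>>Cc1ccc([N:3]2[N:7]=[N:8][C@@H:2]([N+](=O)[O-])[CH2:9]2)cc1`. The step drawn here, read from left to right, is a 1,3-dipolar cycloaddition of an azide to an alkene. Partner A is `Cc1ccc([N:3]=[N+:7]=[N-:8])cc1`, which bears N3, N7 and N8, and partner B is `[CH2:9]=[CH:2][N+](=O)[O-]`, which bears C2 and C9. In the drawing N3 carries the ring with the methyl group, C2 carries the nitro group and C9 is the methylene end. Two bonds form, N3-C9 and N8-C2. The product holds a five-membered ring.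

What would somebody expect from that much? The forecaster reasoned that the nitro group would give the alkene a low-lying empty orbital with its largest coefficient on C9. The filled orbital of the azide was thought to be largest on N3. That match should make N3-C9 the leading interaction, and N8-C2 should trail it. The forecaster judged that the activated alkene would lower the barrier, but that a weakly nucleophilic azide and the reference to the complex would take back part of that gain. The forecaster reasoned that the step would release energy, with two new bonds gained for one pi bond lost in each partner. The transition state should therefore be early, with both forming bonds still long. The forecaster pictured N3-C9 as the shorter of the two and N8-C2 as clearly longer.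

The geometry has to be settled before anything else. How far apart do the reacting atoms stand at the saddle point? The optimised structure has N3-C9 at 2.01 Å at the transition state. The forecast of 2.05 Å for N3-C9 turned out 0.04 Å too long, which counts as a hit. The other new bond needs its own check, and here the same structure holds N8-C2 at 2.20 Å. The forecast of 2.45 Å for N8-C2 turned out 0.25 Å too long. What do these distances stand against? The finished ring has N3-C9 at 1.46 Å at the product end of the path and N8-C2 at 1.48 Å.

How much bond exists at the saddle point? By bond order is meant the Wiberg bond order in the IAO basis, by charge the IAO charge, at B3LYP-D3(BJ)/def2-SVP. The calculation assigns a bond order of 0.42 for N3-C9 at the transition state and a bond order of 0.32 for N8-C2. The old bonds inside the partners need the same check, and there the saddle point has a bond order of 1.48 for C9-C2 and a bond order of 2.15 for N7-N8. Does the path break into separate parts? Along the path the bonds change in one stage. How far along that path is the saddle point? N3-C9 stands at 43% of its change in bond order at the transition state, and N8-C2 stands at 32% of its change in bond order. The two forming bonds have made 37% of their change in bond order on average, alongside a synchronicity of 0.86 at the transition state. The blind forecast that the transition state would be early holds: the saddle point is early.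

Does charge pass between the partners on the way up? Partner A has given up 0.08 e of charge at the transition state, and partner B has taken up 0.08 e of charge at the transition state.

The cost remains to be found. Here the level is M06-2X/def2-TZVP//B3LYP-D3(BJ)/def2-SVP in the gas phase, energies are told in electronic energy with zero-point energy and a barrier is measured from the complex of the two partners, save where something else is named. Between the two ends of the path the calculation has a -18.3 kcal/mol reaction energy in electronic energy with zero-point energy between the minima at the two ends of the path at M06-2X/def2-TZVP//B3LYP-D3(BJ)/def2-SVP in the gas phase. Which pair of frontier orbitals lies closer in energy? The gap from the HOMO of partner B to the LUMO of partner A at B3LYP-D3(BJ)/def2-SVP, 7.2 eV, is larger than the gap from the HOMO of partner A to the LUMO of partner B at B3LYP-D3(BJ)/def2-SVP, 3.5 eV. What does it take to bend each partner into its saddle-point shape? The electronic distortion energy of partner B at B3LYP-D3(BJ)/def2-SVP in the gas phase, 8.1 kcal/mol, is smaller than that of partner A, 21.7 kcal/mol. Do those terms and the attraction between the bent partners close the account? The 21.7 kcal/mol of electronic energy to distort partner A, the 8.1 kcal/mol of electronic energy to distort partner B and the electronic interaction energy of -19.8 kcal/mol between them add up to the barrier of 10.0 kcal/mol in electronic energy above the separated molecules at B3LYP-D3(BJ)/def2-SVP in the gas phase. How high is the step by the convention set out above? The calculation returns a barrier of 22.0 kcal/mol in electronic energy with zero-point energy above the complex of the two partners at M06-2X/def2-TZVP//B3LYP-D3(BJ)/def2-SVP in the gas phase. The blind forecast of 17.0 kcal/mol for the barrier in electronic energy with zero-point energy above the complex of the two partners at M06-2X/def2-TZVP//B3LYP-D3(BJ)/def2-SVP in the gas phase turned out 5.0 kcal/mol too low.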